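Look at this reaction with me: `Oc1c(cc(/[CH:1]=[CH:2]/S(=O)(CC2CCC2)=O)cc1)O.[CH:6]1C[CH:9]=[CH:5][CH:8]=1>>C(C1CCC1)S([C@@H:2]1[C@@H:9]2[CH:5]=[CH:8][C@H:6]([C@H:1]1c1cc(c(cc1)O)O)C2)(=O)=O`. The forecaster thought that C1-C6 and C2-C9 would form in one step. The forecaster was given the structures, the bonds that change, the method and the questions, but no number. You can read the partners off the drawing. C2 carries the sulfonyl group and C1 carries the dihydroxyphenyl ring. In the cyclopentadiene, C6 and C9 are the ends of the diene.

What about the height of the barrier? The forecaster reasoned that the sulfonyl group would activate the alkene mainly by induction. It judged that group to be a weaker acceptor than a carbonyl group, and it expected less activation from it. The forecaster expected the electron-rich ring on C1 to offset part of that activation. It thought that conjugation of the ring with the alkene would stabilise the reactant and would be partly lost at the saddle point. The forecaster argued that substituents on both alkene carbons would add a further cost. It also reasoned that contacts between the partners would be partly lost at the saddle point, and that this would raise the barrier further.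

And the lengths of the forming bonds? The forecaster reasoned that the sulfone would polarise the alkene and make C1 the electrophilic end. It expected the nucleophilic terminus of the diene to attack there. The sulfone on C2 should also hold C9 back, and the aryl group on C1 should moderate the effect. The forecaster expected the two lengths to differ, with C1-C6 the shorter.

Now you can turn to the calculation. The reaction is a Diels-Alder reaction. Both energies and geometries stem from a neural network potential named OrbMol v2. The potential mimics ωB97M-V/def2-TZVPD. Energies and geometries both carry a correction from a small network taught on related steps at the potential's target DFT level. Gas-phase electronic energy is meant, measured from the complex of the two partners.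

So how high does the barrier lie? The calculation arrives at a barrier of 18.7 kcal/mol. The blind guess of 20.0 kcal/mol for the barrier was 1.3 kcal/mol too high. For the reaction as a whole you have a -21.3 kcal/mol reaction energy between the two end minima. Only one starting conformer and arrangement of the partners was followed.

What does the saddle point look like? GFN2-xTB yielded the Wiberg bond orders and the charges. In the alkene part you find a C2-C1 bond order of 1.47 in the transition structure. The diene part shows a C6-C8 bond order of 1.48, a C8-C5 bond order of 1.40 and a C5-C9 bond order of 1.46. The new bonds stand at a C1-C6 bond order of 0.31 and a C2-C9 bond order of 0.33.

And their lengths? The optimised structure has C1-C6 measuring 2.21 Å at the saddle point. The forecast of 2.17 Å for C1-C6 was 0.04 Å too short. The partner bond comes out with C2-C9 at 2.20 Å in the transition state. The forecast of 2.32 Å for C2-C9 was 0.12 Å too long. The sulfonyl group on the alkene lies under the diene (endo), and the other approach is not told here.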